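Which bonds have to be made and broken in `C=[CH:3][O:4][C:1](=O)[NH:6]C>>C=[CH:3][NH:6]C.O=[C:1]=[O:4]`? N6-C3 forms, C3-O4 breaks and C1-N6 breaks, while C1-O4 rises to a double bond. Read from the drawing, the vinyl group leaves O4 and ends up on N6, which keeps its hydrogen and its methyl group. C1 departs with O4 and the other oxygen as carbon dioxide. At the saddle point of this step, the reacting atoms C1, O4, C3 and N6 form a ring of four atoms. That saddle point and the minima on both sides were optimised at B3LYP-D3(BJ)/def2-SVP, and every other level here is a single point on those structures.

A careful sceptic needs three things from the calculation. How high is the saddle point? What separates the two ends of the path? And how far does each number differ from one level to another? Before any energy can answer, the terms need fixing: barriers are counted from the minimum at the reactant end of the path; unless something else is named they are given in electronic energy, in the gas phase, at B3LYP-D3(BJ)/def2-SVP.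

The height comes first. The calculation finds a 55.9 kcal/mol barrier in electronic energy above the minimum at the reactant end of the path at B3LYP-D3(BJ)/def2-SVP in the gas phase. What, then, lies between the two ends? The step carries a -11.0 kcal/mol reaction energy in electronic energy between the minima at the two ends of the path at B3LYP-D3(BJ)/def2-SVP in the gas phase.

Each of these numbers belongs to one level, and a barrier is always a barrier at some level. What barrier does the next single point give? It yields a 57.7 kcal/mol barrier in electronic energy above the minimum at the reactant end of the path at M06-2X/def2-TZVP//B3LYP-D3(BJ)/def2-SVP in the gas phase. And the two ends of the path? Here the step has a -10.3 kcal/mol reaction energy in electronic energy between the minima at the two ends of the path at M06-2X/def2-TZVP//B3LYP-D3(BJ)/def2-SVP in the gas phase. How large is the shift in the barrier, and which way does it go? Set against B3LYP-D3(BJ)/def2-SVP, M06-2X/def2-TZVP//B3LYP-D3(BJ)/def2-SVP raises the barrier, counted from the minimum at the reactant end of the path, by 1.8 kcal/mol, both in electronic energy in the gas phase.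

One level remains to be asked. Its answer on the height of the saddle point is a 54.8 kcal/mol barrier in electronic energy above the minimum at the reactant end of the path at ωB97M-V/def2-TZVP//B3LYP-D3(BJ)/def2-SVP in the gas phase. For the ends of the path, the calculation has a -11.6 kcal/mol reaction energy in electronic energy between the minima at the two ends of the path at ωB97M-V/def2-TZVP//B3LYP-D3(BJ)/def2-SVP in the gas phase. The same question about the shift still needs its answer: set against B3LYP-D3(BJ)/def2-SVP, ωB97M-V/def2-TZVP//B3LYP-D3(BJ)/def2-SVP lowers the barrier, counted from the minimum at the reactant end of the path, by 1.1 kcal/mol, both in electronic energy in the gas phase.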